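The forecaster thought of the four-membered ring in the starting structure ahead of anything else. The step is drawn as `COC(OC)[C@H:9]1[C:2](=O)[CH:6]=[C:5]1c1ccccc1>>COC(OC)/[CH:9]=[C:5](/c1ccccc1)[CH:6]=[C:2]=O`. As drawn, from left to right, this step is an electrocyclic ring opening of a cyclobutenone to a vinylketene. In the reactant, the ring runs through C2, C6, C5 and C9. C2 carries the carbonyl oxygen, C5 carries the phenyl group, and C9 carries the dimethoxymethyl group along with one hydrogen. C2-C9 breaks, and it is the one bond drawn to break. C6-C5 drops to a single bond. C5-C9 rises to a double bond, and C2-C6 rises to a double bond. C2 ends as the central carbon of the ketene, with its oxygen still attached. In the drawn product, the phenyl group stays on C5 and the dimethoxymethyl group stays on C9.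

The forecaster reasoned that opening the ring should release energy. It judged that exchanging a carbonyl for a ketene would cost part of that gain, and it concluded that the step should end close to thermoneutral. The phenyl group was expected to stay conjugated from one end to the other and to stabilise both ends, which should leave the barrier almost untouched. The forecaster mistakenly argued that the oxygen lone pairs of the dimethoxymethyl group could feed electron density into the breaking bond, when in fact a saturated carbon cuts them off from it, and reasoned that this supposed donation should lower the barrier a little. The forecaster inferred its barrier from this type of ring opening with that lowering applied. The breaking bond should stretch past a normal single bond at the transition state and should remain short of complete rupture. The forecaster concluded that a near-thermoneutral step should have a central transition state, midway between reactant and product.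

What follows is enthalpy at ωB97M-V/def2-TZVP on geometries from B3LYP-D3(BJ)/def2-SVP in the gas phase wherever nothing else is named, with each barrier counted from the minimum at the reactant end of the path. The energy balance of the ring opening comes out as a 1.3 kcal/mol reaction energy in enthalpy between the minima at the two ends of the path at ωB97M-V/def2-TZVP//B3LYP-D3(BJ)/def2-SVP in the gas phase. The path has a single stage. How high does the saddle point stand above the reactant? On the geometries optimised at B3LYP-D3(BJ)/def2-SVP, the saddle point's and those of the minima on both sides, the barrier in enthalpy above the minimum at the reactant end of the path in the gas phase comes to 26.3 kcal/mol at B3LYP-D3(BJ)/def2-SVP, 28.8 kcal/mol at M06-2X/6-31G(d), 27.2 kcal/mol at M06-2X/def2-TZVP, 30.3 kcal/mol at ωB97X-D/6-311+G(d,p) and 27.8 kcal/mol at ωB97M-V/def2-TZVP. The blind forecast of 26.0 kcal/mol for the barrier in enthalpy above the minimum at the reactant end of the path at ωB97M-V/def2-TZVP//B3LYP-D3(BJ)/def2-SVP in the gas phase lies 1.8 kcal/mol under the calculated value and counts as a hit.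

Going from the gas phase to the SMD (solvation model based on density) continuum model of acetonitrile at B3LYP-D3(BJ)/def2-SVP, in electronic energy, raises the barrier, counted from the reactant at its lowest located minimum, by 1.9 kcal/mol. Going from the gas phase to the SMD (solvation model based on density) continuum model of toluene at B3LYP-D3(BJ)/def2-SVP, in electronic energy, raises the barrier, counted from the reactant at its lowest located minimum, by 1.1 kcal/mol.

The geometry of the breaking bond is the next question. The optimised structures have a C2-C9 distance of 1.57 Å at the reactant end of the path and a C2-C9 distance of 2.16 Å at the transition state. On this distance, the forecast of 2.15 Å for C2-C9 is 0.01 Å shorter than the calculated value and counts as a hit.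

What remains is how charge and bonding have shifted by the saddle point. Bond orders are Wiberg bond orders in the IAO basis and charges are IAO charges, at B3LYP-D3(BJ)/def2-SVP. In the calculation, the path runs from C2 with a charge of 0.37 e at the reactant end of the path to C2 with a charge of 0.42 e at the transition state. The other carbon of the breaking bond goes from C9 with a charge of -0.19 e at the reactant end of the path to C9 with a charge of -0.26 e at the transition state. The optimised saddle point has a C2-C9 bond order of 0.38. Beside it stand a C2-C6 bond order of 1.37, a C5-C9 bond order of 1.31 and a C6-C5 bond order of 1.33. C2-C9 stands at 63% of its change in bond order. The blind forecast that the transition state would be central does not hold: the saddle point is late.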